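`c1ccc[c:4](c1-c1nc([nH]c(-c2ccc(cc2Cl)Cl)c1)=O)[O-:8].C(=C)[CH2:1][Br:6]`

The bonds at stake are O8-C1 and C1-Br6, labelled in the reaction as drawn: `c1ccc[c:4](c1-c1nc([nH]c(-c2ccc(cc2Cl)Cl)c1)=O)[O-:8].C(=C)[CH2:1][Br:6]>>Clc1c(ccc(c1)Cl)-c1[nH]c(nc(c1)-c1cccc[c:4]1[O:8][CH2:1]C=C)=O.[Br-:6]`. O8-C1 forms and C1-Br6 breaks. The drawing shows a substitution of halide by an aryloxide.

What sits on the reacting atoms? O8 carries the formal negative charge of the substrate and is bonded to C4 of a benzene ring. The neighbouring ring carbon holds a six-membered ring with two nitrogen atoms, and that ring bears a carbonyl group and a dichlorophenyl group. C1 is the methylene carbon of the allyl bromide; it carries Br6 and is joined to the carbon-carbon double bond. In the product, C1 carries O8, and Br6 stands alone as bromide.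

How long are the two reacting bonds at the saddle point? The allyl bromide has C1-Br6 measuring 1.98 Å at the reactant end. The calculation then has 2.05 Å for O8-C1 and 2.50 Å for C1-Br6 in the transition state. Beside these stands O8-C1 at 1.45 Å at the path's product end.

Lengths of two different kinds of bond are hard to set against each other, and the next question is how much of each bond is present at the transition state. Here, the charges and the Wiberg bond orders come from GFN2-xTB. The two reacting bonds carry an O8-C1 bond order of 0.28 in the transition state and a C1-Br6 bond order of 0.46.

O8 has a second bond to think about. The drawing shows C4-O8 as a single bond on both sides of the arrow. What does this bond look like at the saddle point? The calculation returns a C4-O8 bond order of 1.33.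

Which partner gives up electrons to the other? The substrate has given up charge at the transition state, and the allyl bromide has taken up charge at the transition state.

That leaves the energy. The source of both energies and geometries is a neural network potential named OrbMol v2. For what comes now, the scale is gas-phase electronic energy, from the complex of the two partners, unless said otherwise. How high does the step climb? The computation finds a barrier of 14.9 kcal/mol. The path was traced from one initial conformer. The potential approximates ωB97M-V/def2-TZVPD.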